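The case under discussion is drawn as `C(=O)(NCc1ccc(cc1)OC)Nc1nc2c(cc(C(=O)[C:3]#[CH:1])cc2)s1.c1(ccc([N:5]=[N+:9]=[N-:7])cc1)OC>>O=C(NCc1ccc(cc1)OC)Nc1nc2c(s1)cc(C([c:3]1[cH:1][n:5](-c3ccc(OC)cc3)[n:9][n:7]1)=O)cc2`. On the left stand two molecules. The substrate carries a ketone carbonyl bonded to C3, and C3 is triple-bonded to the terminal carbon C1, which bears the hydrogen. In the anisyl azide, N5 bears the methoxyphenyl ring, N9 is the central nitrogen and N7 the terminal one. The product on the right holds a five-membered ring of two carbons and three nitrogens. C1-N5 and C3-N7 are the new bonds. The urea chain and the fused ring system that carries it stand outside the labelled atoms.

In kind, the step is a cycloaddition of an azide to a terminal alkyne that gives the 1,4-triazole.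

The forecaster saw the drawings, the changing bonds, the method and what was asked, and no number. The forecaster reasoned that the acyl group would polarise the triple bond and make C1 the electrophilic carbon. It thought that the para-methoxy group would raise the donor level of the azide and give N5 nucleophilic character. This matched pairing should lower the barrier noticeably against an unactivated alkyne. The cost of bending both partners should remain, so the barrier should not become very small. The forecaster expected the large partners to gain some further stabilisation at the transition state in the gas phase. The forecaster judged that the remote urea portion would act only as a mild acceptor through the ketone.

The forecaster reasoned that C1-N5 should be the shorter forming bond at the saddle point because it would join the electrophilic terminal carbon to the substituted nitrogen. It expected C3-N7 to be the longer one because the acyl-bearing carbon would develop partial carbanion-like character.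

Both energies and geometries stem from a neural network potential named OrbMol v2. The potential mimics ωB97M-V with def2-TZVPD. A small network trained on similar steps at the potential's target DFT level corrected geometries and energies alike. Values are gas-phase electronic energy, counted from the separate molecules.

For the step as drawn, the computation gives a 17.0 kcal/mol barrier. The blind forecast of 14.0 kcal/mol for the barrier proved 3.0 kcal/mol too low. Overall, the step has a -75.0 kcal/mol reaction energy between the isolated, relaxed molecules of the two sides. The path started from one starting conformer.

The triazole ring of the product has C1-N5 at 1.34 Å at the path's end and C3-N7 at 1.36 Å at the path's product end. The saddle point lies between these structures and the reactants, and its bonding comes next. GFN2-xTB provided both the charges and the Wiberg bond orders. Across the alkyne and the azide the calculation records a bond order of 2.54 for C1-C3 in the transition state, a bond order of 1.43 for N5-N9 and a bond order of 2.13 for N9-N7. The two forming bonds carry a bond order of 0.27 for C1-N5 and a bond order of 0.21 for C3-N7.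

Distances complete the account. At the terminal carbon, the optimised structure shows C1-N5 at 2.06 Å in the transition state. The guess of 2.03 Å for C1-N5 proved 0.03 Å too short. On the acyl-bearing side, the geometry shows a C3-N7 distance of 2.24 Å in the transition structure. The forecast of 2.32 Å for C3-N7 was 0.08 Å too long.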